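I read the drawing first. `C[CH:9]=[N+:8]=[N-:6].CS(=O)(=O)/[CH:5]=[CH:7]/C>>CS(=O)(=O)[C@@H:5]1[N:6]=[N:8][C@H:9](C)[C@H:7]1C` In the left-hand partner, C9 carries a methyl group and a hydrogen, and it is doubly bonded to N8. N8 bears the formal positive charge, and the terminal nitrogen N6 bears the negative one. In the other partner, C5 carries the sulfonyl group, and its neighbour C7 carries a methyl group.

As drawn, from left to right, this step is a 1,3-dipolar cycloaddition of a diazo compound to an alkene.

I commit to the bonds. Two bonds must form: C9-C7 and N6-C5. C7-C5 drops to a single bond. C9-N8 drops to a single bond as well. The drawn product has a ring of five atoms: C5, N6, N8, C9 and C7.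

What should the climb look like? The forecaster reasoned that the sulfonyl group should leave the alkene short of electrons. It reasoned that the methyl on C9 should make that carbon more nucleophilic. The forecaster argued that this electronic pairing should keep the barrier in check. It thought that the methyl groups on both partners would push the other way. The forecaster judged that the barrier should sit above those of the simplest diazo additions to terminal alkenes.

What about the whole step? The forecaster reasoned that turning two pi bonds into two sigma bonds should make the step strongly exothermic. It expected the substituents on both partners to take some of that back.

Now I need an energy, so I fix my terms. Here the level is ωB97M-V/def2-TZVP//B3LYP-D3(BJ)/def2-SVP in the gas phase, energies are told in electronic energy and a barrier is measured from the separated molecules, save where something else is named.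

The calculation gives a barrier that comes to 8.7 kcal/mol above the separated molecules, in electronic energy at ωB97M-V/def2-TZVP//B3LYP-D3(BJ)/def2-SVP in the gas phase. The blind forecast of 15.0 kcal/mol for the barrier in electronic energy above the separated molecules at ωB97M-V/def2-TZVP//B3LYP-D3(BJ)/def2-SVP in the gas phase was 6.3 kcal/mol too high.

That is my starting figure, and I go from one kind of energy to the next. Zero-point motion is my first correction, and I write down a barrier that comes to 10.6 kcal/mol above the separated molecules, in electronic energy with zero-point energy at ωB97M-V/def2-TZVP//B3LYP-D3(BJ)/def2-SVP in the gas phase. Next I take a barrier that comes to 9.7 kcal/mol above the separated molecules, in enthalpy at ωB97M-V/def2-TZVP//B3LYP-D3(BJ)/def2-SVP in the gas phase. Then I go on to a barrier that comes to 24.0 kcal/mol above the separated molecules, in free energy (harmonic, 1 atm) at ωB97M-V/def2-TZVP//B3LYP-D3(BJ)/def2-SVP in the gas phase.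

The low modes need a word. The treatment after Grimme gives each vibration an entropy between that of a harmonic oscillator and that of a free rotor, closer to the rotor the softer the vibration, and it leaves zero-point energy and enthalpy harmonic.

With that treatment I have a barrier that comes to 24.3 kcal/mol above the separated molecules, in free energy (low modes after Grimme, 1 atm) at ωB97M-V/def2-TZVP//B3LYP-D3(BJ)/def2-SVP in the gas phase. I switch the standard state and return to the harmonic modes, which leaves a barrier that comes to 22.1 kcal/mol above the separated molecules, in free energy (harmonic, 1 M) at ωB97M-V/def2-TZVP//B3LYP-D3(BJ)/def2-SVP in the gas phase. My final entry for the climb is a barrier that comes to 22.4 kcal/mol above the separated molecules, in free energy (low modes after Grimme, 1 M) at ωB97M-V/def2-TZVP//B3LYP-D3(BJ)/def2-SVP in the gas phase.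

Where does the step lead? The path ends with a -36.9 kcal/mol reaction energy between the minima at the two ends of the path, in electronic energy at ωB97M-V/def2-TZVP//B3LYP-D3(BJ)/def2-SVP in the gas phase. The geometry level reports a -30.5 kcal/mol reaction energy between the minima at the two ends of the path, in electronic energy at B3LYP-D3(BJ)/def2-SVP in the gas phase. The calculation also yields a -42.0 kcal/mol reaction energy between the separate, relaxed molecules of the two sides, in electronic energy at ωB97M-V/def2-TZVP//B3LYP-D3(BJ)/def2-SVP in the gas phase. The blind forecast of -34.0 kcal/mol for the reaction energy in electronic energy between the separate, relaxed molecules of the two sides at ωB97M-V/def2-TZVP//B3LYP-D3(BJ)/def2-SVP in the gas phase was 8.0 kcal/mol too high.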